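The reactant end of the path comes first, before any bond has started to change. One neutral molecule stands there, `COC(=O)[C:8]1=[C:6](c2ccncc2)[C@@H:7]2O[C@H:4]1[CH:5]=[CH:2]2`.

What is its skeleton? A six-membered carbon ring holds two double bonds and carries one oxygen atom as a bridge across it. Going round the ring, the atoms are C8, C6, C7, C2, C5 and C4, and C4 closes back onto C8. The oxygen joins C7 to C4, and these two bridgehead carbons each carry one hydrogen. One double bond lies between C6 and C8, the other between C5 and C2.

What does the step make of this molecule? The reaction as drawn is `COC(=O)[C:8]1=[C:6](c2ccncc2)[C@@H:7]2O[C@H:4]1[CH:5]=[CH:2]2>>COC(=O)[c:8]1[c:6](-c2ccncc2)[cH:7]o[cH:4]1.[CH:2]#[CH:5]`. As drawn, from left to right, this step is a retro-Diels-Alder loss of an alkyne from a 7-oxanorbornadiene to a furan.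

Which bonds break? Two do, C7-C2 and C4-C5. Each is a carbon-carbon single bond as drawn, and each runs from a bridgehead carbon into the two-carbon unit C2 and C5. No new bond forms between atoms that were apart.

What happens to the bonds that remain? C5-C2 rises to a triple bond, and this pair of carbons leaves as the alkyne, each with its one hydrogen. The other four carbons stay with the oxygen. The furan is a five-membered ring of one oxygen and four carbons. Written with alternating bonds, it has C7-C6 rising to a double bond and C8-C4 rising to a double bond, while C6-C8 drops to a single bond. The oxygen keeps its bonds to C7 and to C4 and becomes the ring oxygen of the furan.

What sits on or next to the reacting atoms? C8 bears the methyl ester group, attached through its carbonyl carbon. C6 bears a pyridine ring, attached through the ring carbon opposite the nitrogen. C7 stands next to C6, and C4 stands next to C8. The breaking bond C7-C2 therefore has the pyridine-bearing carbon as its neighbour, and the breaking bond C4-C5 has the ester-bearing carbon as its neighbour. C2 and C5 carry hydrogen and no other group. In the furan, the ester and the pyridine ring stand on the adjacent carbons C8 and C6, and C7 and C4 keep their hydrogens.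

The remaining question is how far the two breaking bonds have come at the saddle point, and where this step stands among its like. The calculation followed the path from the saddle point down to both ends.

How far a bond has come means the share that it has made of its change in Wiberg bond order between the path's two ends; energies are electronic, at B3LYP-D3(BJ)/def2-SVP, in the gas phase, counted from the minimum at the reactant end of the path. 37.5 kcal/mol is the barrier, +11.0 kcal/mol the reaction energy. At the saddle point C7-C2 measures 2.22 Å (bond order 0.36) and C4-C5 measures 2.08 Å (bond order 0.42). On the mean the two breaking bonds have come 60% of their way at the saddle point; the 90 steps of its class computed alike show a median of 60%, eight of ten between 59% and 62%: this step lies at that median. These steps split at their median reaction energy, +11.2 kcal/mol: the less uphill half has its saddle points at a median of 60%, the other half at 61%: within a point of each other: in this class the two halves do not part; this step is of the less uphill half. Taken class by class, 87 classes computed alike: the classes' saddle points lie at a median of 27% in the third with the most downhill median reaction energies (-107.9 kcal/mol to -31.5 kcal/mol), 39% in the middle third, 51% in the third at the uphill end (-9.5 kcal/mol to +39.7 kcal/mol); this step's class, at +11.2 kcal/mol, belongs to the last third; for related steps textbooks know this direction, the more downhill the earlier the saddle point, as the Hammond postulate. Within 2 points of the median of this step's class: there lie eight of ten or more of its steps, and so much a next step of the class has to allow for.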